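Groups at the reacting atoms, as drawn in `[BH3-:4][NH3+:1].COC[N:8]=[C:9](C)C>>[BH2:4][NH2:1].COC[NH:8][CH:9](C)C`: the imine carbon C9 bears two methyl groups and the imine nitrogen N8 bears a methoxymethyl group, while in the amine borane B4 and N1 each bear three hydrogens, with a formal minus charge on B4 and a formal plus charge on N1. As drawn, from left to right, this step is a transfer of two hydrogens from an amine borane to an imine. H1 starts on N1 and H4 starts on B4. H1 passes from N1 to N8: H1-N1 breaks and H1-N8 forms. H4 passes from B4 to C9: B4-H4 breaks and H4-C9 forms. C9-N8 drops to a single bond. New in the products: `COC[NH:8][CH:9](C)C` has a hydrogen on N8 and a hydrogen on C9, and `[BH2:4][NH2:1]` has two hydrogens each on B4 and N1, with neither atom charged. Counted from the separated molecules: electronic energies, gas phase, geometries from B3LYP-D3(BJ)/def2-SVP throughout. 3.1 kcal/mol at B3LYP-D3(BJ)/def2-SVP, 10.9 kcal/mol at ωB97M-V/def2-TZVP: this step's barrier moves by +7.8 kcal/mol between the two. The moves of 122 steps computed alike in its class have the median +7.8 kcal/mol; between +6.9 kcal/mol and +8.8 kcal/mol fall eight of ten moves: this step lies inside that span. The barrier at ωB97M-V/def2-TZVP of a next step computed alike is estimated by its barrier at B3LYP-D3(BJ)/def2-SVP with the class's median added, give or take 1.0 kcal/mol: of the steps counted, eight of ten or more bear that out. If nothing is added, this step's barrier at B3LYP-D3(BJ)/def2-SVP is 7.8 kcal/mol off the one at ωB97M-V/def2-TZVP; after the median is added the sum, 10.9 kcal/mol, stands 0.0 kcal/mol away, within the allowance. This step is itself among the 122 steps counted.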